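`C[N:9]([CH:7]=[O:4])[SiH:2](C)C`

Both molecules carry a dimethylsilyl group and a methyl group on the amide nitrogen N9, and C7 carries the carbonyl oxygen O4. In the hydrogen member, `C[N:9]([CH:7]=[O:4])[SiH:2](C)C`, the remaining position on C7 holds a hydrogen; in the 4-nitrophenyl member, `CN(C(=O)c1ccc([N+](=O)[O-])cc1)[SiH](C)C`, it holds a 4-nitrophenyl ring. The step as drawn for the aryl case is `C[N:9]([C:7](c1ccc([N+](=O)[O-])cc1)=[O:4])[SiH:2](C)C>>C/[N:9]=[C:7](\c1ccc([N+](=O)[O-])cc1)[O:4][SiH:2](C)C`: silicon moves from nitrogen to oxygen. Si2-O4 forms and Si2-N9 breaks, while N9-C7 rises to a double bond and C7-O4 drops to a single bond. The one change sits on C7, an atom joined to both N9 and O4, the two atoms that exchange silicon.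

From these structures the forecaster pictured silicon bridging N9 and O4, with partial negative charge spread over the N9-C7-O4 unit. The forecaster reasoned that a 4-nitrophenyl ring would stabilise such charge better than a hydrogen could. It also reasoned that the ring would conjugate more comfortably once the silyl group stood on oxygen. The forecaster thought the hydrogen member would have neither advantage. The forecaster concluded that the 4-nitrophenyl member would have the lower barrier, and it judged that the partial nature of the charge would limit the margin.

The level is ωB97M-V/def2-TZVP//B3LYP-D3(BJ)/def2-SVP in the gas phase and the energies are given in electronic energy, unless something else is named; a barrier is counted from the reactant at its lowest located minimum. On the direction of the effect, the blind forecast that the 4-nitrophenyl member would have the lower barrier holds: the barrier in electronic energy above the reactant at its lowest located minimum at ωB97M-V/def2-TZVP//B3LYP-D3(BJ)/def2-SVP in the gas phase for the hydrogen member, 17.6 kcal/mol, is higher than that for the 4-nitrophenyl member, 13.6 kcal/mol. The blind forecast of 2.0 kcal/mol for the gap by which the 4-nitrophenyl member would lie below the other, both barriers taken in electronic energy above the reactant at its lowest located minimum at ωB97M-V/def2-TZVP//B3LYP-D3(BJ)/def2-SVP in the gas phase, came out 2.0 kcal/mol too small, which counts as a hit. Set side by side, the barrier in electronic energy above the reactant at its lowest located minimum at ωB97M-V/def2-TZVP//B3LYP-D3(BJ)/def2-SVP in the gas phase of the 4-nitrophenyl member lies 4.0 kcal/mol below that of the hydrogen member.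

The bond orders are of Wiberg's kind, in the IAO basis, at B3LYP-D3(BJ)/def2-SVP. At each transition state one can ask how long Si2-O4 is and how far it has come, then the same of Si2-N9. Across the pair, the two members are about the same in the Si2-O4 distance, the Si2-N9 distance, the share of its change in bond order that Si2-O4 has made and the share of its change in bond order that Si2-N9 has made, all at the transition state. Along the path, the transition state is central in both members.

The step ends with the silyl group on O4 and with N9 doubly bonded to C7. For these two sides of the step, the reaction energy in electronic energy between the separate, relaxed molecules of the two sides at ωB97M-V/def2-TZVP//B3LYP-D3(BJ)/def2-SVP in the gas phase for the hydrogen member, 2.5 kcal/mol, and that for the 4-nitrophenyl member, 1.8 kcal/mol, are about the same. Finally, the barrier in electronic energy above the reactant at its lowest located minimum at B3LYP-D3(BJ)/def2-SVP in the gas phase for the hydrogen member, 20.0 kcal/mol, is higher than that for the 4-nitrophenyl member, 15.1 kcal/mol.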